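The forecaster could see the drawn structures, the list of bonds that change and the conditions of the calculation, and not one computed number. The reactants are the aldehyde `CC[CH:8]=[O:6]` and the amide `C[CH:5]([C:2](N)=O)[CH3:9]`; the products are the alkene `C[CH:5]=[CH2:9]` and the hydroxy amide `CC[CH:8]([OH:6])[C:2](N)=O`. Reading the two sides against each other, the amide carbon C2 sits on C5 in the reactant and on the former aldehyde carbon C8 in the product. The hydrogen H9 sits on the methyl carbon C9 in the reactant and on the oxygen O6 in the product. Two bonds form, C2-C8 and H9-O6. Two bonds break, C5-C2 and C9-H9. The reacting atoms C2, C5, C9, H9, O6 and C8 make up a ring of six atoms.

On the barrier, the forecaster reasoned that two strong single bonds with nothing to weaken them would both have to be given up. It thought that handing a carbon from one carbon to another should be much harder than handing over a hydrogen. The forecaster argued that the flat amide carbon could bridge two partners to some degree, but it thought that the amide nitrogen would take away part of that help. With no catalyst and no polar surroundings to ease any build-up of charge, a very high barrier was expected.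

On the look of the transition state, the forecaster reasoned that the trade of bonds between the two sides should come out roughly even in energy or cost slightly. From that the forecaster concluded that the transition state would be central. It expected the shift of the carbon to be the main event, with C2 placed between C5 and C8 and the new bond to C8 stretched well beyond a normal single bond. The forecaster pictured the hydrogen as about evenly shared between C9 and O6 or slightly closer to C9, and it guessed a stretched C9-H9 accordingly.

The RGD1 data set gives the saddle point and the energies: electronic energies at B3LYP-D3/TZVP in the gas phase, each side as the set optimised it, each molecule on its own. Ours, on the set's geometries, are the bond orders (Wiberg, IAO basis) and the IAO charges, at B3LYP-D3(BJ)/def2-SVP. The set assigned the saddle point to this reaction with a trained classifier, and it reports no path followed from it at a DFT level.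

The carbon shift comes up before anything else, and the optimised saddle point has C2-C8 at 1.92 Å at the transition state and C5-C2 at 2.26 Å. On the new carbon-carbon bond: the forecast of 2.00 Å for C2-C8 was 0.08 Å too long, which counts as a hit. The bond orders for the same pair are a bond order of 0.50 for C2-C8 and a bond order of 0.30 for C5-C2.

Next is the hydrogen. In the same structure one finds C9-H9 at 1.17 Å and H9-O6 at 1.55 Å. The forecast of 1.35 Å for C9-H9 was 0.18 Å too long. In terms of bond order, C9-H9 has made 28% of its change in bond order, and H9-O6 has made 23% of its change in bond order. Setting carbon shift against hydrogen shift, at the transition state, C2-C8 is further along than C9-H9, and at the transition state, C5-C2 is further along than H9-O6.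

Over the whole ring, the four forming and breaking bonds have made 43% of their change in bond order on average at the transition state. As to where the saddle point stands between the two sides, the blind forecast that the transition state would be central holds: the saddle point is central.

That leaves the energies. The two sides are separated by an 11.7 kcal/mol reaction energy. At this level, with each molecule on its own, that is further uphill than the roughly even or slightly costly trade the forecaster expected. For the back reaction the data set has a 59.2 kcal/mol reverse barrier above the separate products. In the forward direction the calculation gives a barrier of 70.8 kcal/mol above the separate reactants. Against that number, the blind forecast of 85.0 kcal/mol for the barrier was 14.2 kcal/mol too high. A second calculation, at the more reliable ωB97M-V/def2-TZVP//B3LYP-D3(BJ)/def2-SVP and with each molecule at its lowest located minimum, gives this step a forward barrier of 78.3 kcal/mol.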